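`CO[C:4]1=[C:2](C)[CH2:9][S:3](=O)(=O)[CH2:5]1>>CO[C:4]([C:2](C)=[CH2:9])=[CH2:5].O=[S:3]=O`

`CC(=O)O[C:4]1=[C:2](C)[CH2:9][S:3](=O)(=O)[CH2:5]1>>CC(=O)O[C:4]([C:2](C)=[CH2:9])=[CH2:5].O=[S:3]=O`

The two reactions shown share their class: either one, taken from left to right as drawn, is a cheletropic loss of sulfur dioxide from a 3-sulfolene to a diene.

The single change between the two structures is the group on C4: a methoxy group in the methoxy member, an acetoxy group in the acetoxy member. On the left-hand side of each reaction stands one molecule, a five-membered ring. Going round it, C4 is double-bonded to C2, C2 is bonded to C9, C9 to S3, S3 to C5, and C5 back to C4; S3 carries two oxygen atoms. On the right-hand side stand two molecules: sulfur dioxide, built around S3, and an open-chain diene with the carbon chain C9, C2, C4, C5. In both reactions C9-S3 and C5-S3 break, and the ring is gone. C9-C2 rises to a double bond, C4-C5 rises to a double bond, and C2-C4 drops to a single bond. On both sides the changed group is bonded through its oxygen to C4, directly on an atom whose bonds change. C5, which parts from S3, is next to C4. C9, the other carbon that parts from S3, is bonded to C2 and lies further off.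

Lower means further towards the negative; at 1.0 kcal/mol or less apart, two reaction energies are too close to call; structures are not part of the comparison: reactants and products are the gas-phase ones in both media; either member's reaction energy is a difference between the separate, relaxed molecules of the two sides: right-hand side less left-hand side; neither the kind of energy nor the level changes: each number is an electronic reaction energy at B3LYP-D3(BJ)/def2-SVP. The reaction energies in the gas phase are 5.0 kcal/mol (the methoxy member) and 9.0 kcal/mol (the acetoxy member); the two differ by 4.0 kcal/mol, with the methoxy member the lower. The methoxy member's reaction energy in a conductor-like polarizable continuum model of toluene amounts to 7.0 kcal/mol, the acetoxy member's to 10.2 kcal/mol: a difference of 3.2 kcal/mol, and the methoxy member lies lower. The acetoxy member's reaction energy less the methoxy member's equals the energy of an exchange on paper, in which the acetoxy member's reaction runs forwards and the methoxy member's backwards. The methoxy member's reaction energy shifts by +2.0 kcal/mol between the gas phase and the conductor-like model of toluene; the acetoxy member's shifts by +1.2 kcal/mol; that takes the difference from +4.0 kcal/mol to +3.2 kcal/mol: a change of 0.8 kcal/mol. For this class the count runs over 365 pairs, which draw on 285 reactions: a pair's difference changes by a median of 0.2 kcal/mol, against 1.7 kcal/mol for a reaction energy alone, both as sizes; in eight pairs out of ten the change is 0.5 kcal/mol or less; ranking is possible in the gas phase for 269 pairs: in the conductor-like model of toluene the ranking comes out the same in 262, opposite in none, too close to call in 7; this pair is part of that count. On a further pair from this class, take the difference as it stands in the gas phase and use that value in the conductor-like model of toluene: eight pairs out of ten stay within 0.5 kcal/mol; the lower member stays the lower in 262 of 269 pairs that can be ranked; for a single reaction energy the median shift is 1.7 kcal/mol, two times the difference's 0.2 kcal/mol or more; the counts compare one setting with the other and give no verdict on the continuum model. Carried over unchanged, this pair's difference would be off by 0.8 kcal/mol, outside the 0.5 kcal/mol allowed; in the gas phase as in the conductor-like model of toluene, the lower reaction energy belongs to the methoxy member.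

How often such an estimate holds was counted on some computed cases of the class; for further cases it may hold less often.

A basis as small as def2-SVP describes oxidised sulfur poorly. With the geometries unchanged, a better level, ωB97M-V/def2-TZVP, gives gas-phase reaction energies of +14.5 kcal/mol for the methoxy member and +18.2 kcal/mol for the acetoxy member.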